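`C[CH:7]=[N+:6]=[N-:2].[CH2:3]=[S:1]`

One position varies across this series: the group on C7, the carbon end of a chain of C7, N6 and N2. Four groups are tried there: methyl, acetyl, methoxycarbonyl and hydrogen. The partner stays the same throughout; it is `[CH2:3]=[S:1]`, in which C3 and S1 share a double bond. For the methyl member the whole change is drawn as `C[CH:7]=[N+:6]=[N-:2].[CH2:3]=[S:1]>>C[C@@H:7]1[N:6]=[N:2][CH2:3][S:1]1`.

The drawing joins the two ends of the chain to the two ends of the partner. C7 takes up S1 and N2 takes up C3, and the two new bonds C7-S1 and N2-C3 close a ring. In all four members the reacting atoms form a ring of five atoms at the transition state. C7-N6 drops to a single bond, and S1-C3 drops to a single bond. The product as drawn is a five-membered ring of S1, C3, N2, N6 and C7 with a double bond between N6 and N2, and the formal charges of the chain, plus on N6 and minus on N2, are gone.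

The methyl member starts from `C[CH:7]=[N+:6]=[N-:2]`, the acetyl member from `CC(=O)[CH:7]=[N+:6]=[N-:2]`, the methoxycarbonyl member from `COC(=O)[CH:7]=[N+:6]=[N-:2]` and the hydrogen member from `[CH2:7]=[N+:6]=[N-:2]`. The group stands on C7 itself, an atom of the forming ring, and N2 lies two bonds away along the chain. In the drawn products of the methyl, acetyl and methoxycarbonyl members C7 is a stereocentre, and in that of the hydrogen member C7 is a plain methylene. The acetyl and methoxycarbonyl members form a pair: each puts a carbonyl carbon on C7, and they differ beyond that carbon, with a methyl group in one and a methoxy group in the other. The methyl member puts a carbon with three hydrogens on C7, and the hydrogen member puts no carbon there.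

Two questions stand open. How high is the climb for each group? And which other quantity changes from member to member along with it?

Throughout, the level is ωB97M-V/def2-TZVP//B3LYP-D3(BJ)/def2-SVP in the gas phase and the energies are given in electronic energy, unless something else is named; a barrier is counted from the separated molecules. In rising order of the barrier in electronic energy above the separated molecules at ωB97M-V/def2-TZVP//B3LYP-D3(BJ)/def2-SVP in the gas phase: the methyl member, -3.1 kcal/mol; the hydrogen member, 0.2 kcal/mol; the methoxycarbonyl member, 5.0 kcal/mol, and the acetyl member, 5.2 kcal/mol, about the same.

Does the reaction energy go along with the barrier here? In rising order of the reaction energy in electronic energy between the separate, relaxed molecules of the two sides at ωB97M-V/def2-TZVP//B3LYP-D3(BJ)/def2-SVP in the gas phase: the methyl member, -44.1 kcal/mol; the hydrogen member, -41.0 kcal/mol; the methoxycarbonyl member, -32.9 kcal/mol; the acetyl member, -31.7 kcal/mol. Among the four members, in every pair that differs in both, the lower barrier in electronic energy above the separated molecules at ωB97M-V/def2-TZVP//B3LYP-D3(BJ)/def2-SVP in the gas phase goes with the lower reaction energy between the separate, relaxed molecules of the two sides.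

Now the distance N2-C3 at the transition state. The optimised structures have N2-C3 measuring 2.30 Å at the transition state of the methyl member and N2-C3 measuring 2.29 Å at the transition state of the hydrogen member. The remaining pair has N2-C3 measuring 2.17 Å at the transition state of the methoxycarbonyl member and N2-C3 measuring 2.14 Å at the transition state of the acetyl member. Among the four members, in every pair that differs in both, the lower barrier in electronic energy above the separated molecules at ωB97M-V/def2-TZVP//B3LYP-D3(BJ)/def2-SVP in the gas phase goes with the longer N2-C3 distance at the transition state; in one further pair the barrier differs though that distance does not. On the sulfur side, in rising order of the length of C7-S1 at the transition state: the acetyl member, 2.45 Å, and the methoxycarbonyl member, 2.45 Å, and the hydrogen member, 2.48 Å, about the same; the methyl member, 2.52 Å.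

The next measure is the change in bond order, and the bond orders are of Wiberg's kind, in the IAO basis, at B3LYP-D3(BJ)/def2-SVP. The transition state is early in all four members. Which of the two new bonds has come further in each member? C7-S1 and N2-C3 are about equally far along at the transition state of the methyl member, and C7-S1 and N2-C3 are about equally far along at the transition state of the hydrogen member. In the calculation, N2-C3 and C7-S1 are about equally far along at the transition state of the acetyl member, and N2-C3 and C7-S1 are about equally far along at the transition state of the methoxycarbonyl member. In rising order of the share of its change in bond order that N2-C3 has made at the transition state: the methyl member, 22%, and the hydrogen member, 25%, about the same; the methoxycarbonyl member, 35%, and the acetyl member, 37%, about the same. On the sulfur side, C7-S1 has made 24% of its change in bond order at the transition state of the methyl member, and C7-S1 has made 29% of its change in bond order at the transition state of the hydrogen member. For the remaining pair, C7-S1 has made 35% of its change in bond order at the transition state of the methoxycarbonyl member, and C7-S1 has made 35% of its change in bond order at the transition state of the acetyl member. Among the four members, in every pair that differs in both, the lower barrier in electronic energy above the separated molecules at ωB97M-V/def2-TZVP//B3LYP-D3(BJ)/def2-SVP in the gas phase goes with the smaller share of its change in bond order that C7-S1 has made at the transition state; in one further pair the barrier differs though that share does not.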